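`C[N-:6][N+:4]#[C:7]c1ccc(F)cc1.C=[C:8]=[CH2:3]`

Let us begin with the ring of five reacting atoms at the transition state, N6, N4, C7, C3 and C8, and with the reaction that brings them into it: `C[N-:6][N+:4]#[C:7]c1ccc(F)cc1.C=[C:8]=[CH2:3]>>C=[C:8]1[N:6](C)[N:4]=[C:7](c2ccc(F)cc2)[CH2:3]1`. The step drawn here, read from left to right, is a 1,3-dipolar cycloaddition of a nitrile imine to an alkene.

What do you have on the left? Take the nitrile imine, `C[N-:6][N+:4]#[C:7]c1ccc(F)cc1`, and read along its chain of three atoms: N6, N4, C7. N6 carries a formal negative charge and a methyl group. N4, in the middle, carries a formal positive charge; it is singly bonded to N6 and triply bonded to C7. C7 bears one substituent, a para-fluorophenyl group.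

And the partner? It is allene, `C=[C:8]=[CH2:3]`, three carbons in a row joined by two double bonds. C3 is a methylene end with two hydrogens. C8 is the central carbon, and it bears no hydrogen. The other end is a methylene group without a label.

Which atoms meet? C7 meets C3, and N6 meets C8. C7-C3 forms. N6-C8 forms. These are the two new bonds, and they join the two molecules at both ends of the three-atom chain. Does any bond break? Compare the two sides and you find none lost. C7-N4 drops to a double bond. C3-C8 drops to a single bond. N6 and N4 are drawn singly bonded on both sides.

Now the right side, `C=[C:8]1[N:6](C)[N:4]=[C:7](c2ccc(F)cc2)[CH2:3]1`. You count a five-membered ring there, running from C8 through N6, N4, C7 and C3 and back to C8. What sits on it? C8 keeps its double bond to the unlabelled methylene group, which now stands outside the ring. N6 keeps its methyl group, and N4 bears no substituent. C7 keeps the para-fluorophenyl group. C3 stands between C7 and C8 with its two hydrogens. The product is drawn with no formal charges.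

So you can list what the four atoms taking new bonds bear: a methyl group on N6, a para-fluorophenyl group on C7, two hydrogens on C3, and on C8 the double bond to the far methylene group.

How far a bond has come means the share that it has made of its change in Wiberg bond order between the path's two ends; energies are electronic, at B3LYP-D3(BJ)/def2-SVP, in the gas phase, counted from the complex of the two partners. The barrier comes to 9.2 kcal/mol, the reaction energy to -81.2 kcal/mol. The saddle point in numbers: C7-C3 2.39 Å (bond order 0.23) and N6-C8 2.40 Å (bond order 0.20). At the saddle point the two forming bonds have come 20% of their way on the mean; its class, 273 steps computed alike, has a median of 23%, with eight of ten from 19% to 26%: this step lies at the lower edge of that span, within a point of its end. These steps split at their median reaction energy, -56.0 kcal/mol: the more downhill half has its saddle points at a median of 22%, the other half at 25%: in this class the bonds have come less far at the saddle points of the more downhill steps; this step is of the more downhill half. Three classes, computed alike and ordered by their median reaction energies, each with that median and, behind it, the median of how far the bonds have come at its saddle points: this step's class, 273 steps: -56.0 kcal/mol, 23%; a [2+2] cycloaddition of a ketene with an alkene to a cyclobutanone, 53 steps: -28.4 kcal/mol, 41%; a [2+2] cycloreversion of a cyclobutanone to a ketene and an alkene, 32 steps: +22.7 kcal/mol, 52%. Eight of ten or more of the steps of this step's class keep within 4 points of its median; allow for as much on a next step of the class; less far the more downhill that next step is.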